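Two bonds have to be made in `Clc1ccc([C:1]#[N+:8][S-:9])cc1.c1coc([C:4]#[CH:2])n1>>Clc1ccc(-[c:1]2[n:8][s:9][cH:2][c:4]2-c2ncco2)cc1`: C1-C4 forms between the carbon end of the dipole and the substituted carbon of the alkyne, and S9-C2 forms between the sulfur end of the dipole and the terminal carbon of the alkyne. C1-N8 and C4-C2 are both drawn as triple bonds in the reactants, and each remains in the product as a bond of the new ring, between the same two atoms. The first reactant, `Clc1ccc([C:1]#[N+:8][S-:9])cc1`, is a nitrile sulfide, an open chain of C1, N8 and S9 with a formal positive charge on N8 and a formal negative charge on S9. C1 carries a benzene ring with a chlorine atom para to the point of attachment, and S9 carries no substituent. The second reactant, `c1coc([C:4]#[CH:2])n1`, is a terminal alkyne. C2 carries hydrogen, and C4 carries an oxazole ring. That ring has five members and is attached through its carbon between the ring oxygen and the ring nitrogen. The product, `Clc1ccc(-[c:1]2[n:8][s:9][cH:2][c:4]2-c2ncco2)cc1`, is an isothiazole, a ring of five atoms with no formal charges. Read around the ring, the atoms run C1, N8, S9, C2, C4 and back to C1. The chlorophenyl group stays on C1 and the oxazole ring stays on C4, so the two groups stand on neighbouring ring atoms of the product. The hydrogen stays on C2, next to S9, while N8 and S9 carry no substituent and are bonded to each other as in the dipole. A card of this reaction's class is counted over 59 reactions that we have computed ourselves, each with a path that joins its two ends; each is, as drawn, a 1,3-dipolar cycloaddition of a nitrile sulfide to an alkyne; all of them are computed here along the path that bonds the substituted carbon of the alkyne to the carbon end of the dipole, and vary in the group on the nitrile sulfide's carbon and in the group on the triple bond. At ωB97M-V/def2-TZVP//B3LYP-D3(BJ)/def2-SVP in the gas phase, all energies are electronic; a barrier counts from the separated molecules. The card's barriers have a median of 6.8 kcal/mol; eight of ten lie between 5.0 kcal/mol and 13.3 kcal/mol. As an estimate for a member left out, the median of the others has a mean absolute error of 3.2 kcal/mol; for 37% of the members it lies within two kcal/mol. The card's estimate for this reaction, made without it, comes to 7.2 kcal/mol. The calculation gives a barrier of 6.7 kcal/mol. This barrier lies inside the span in which eight of ten of the card's barriers lie. The estimate is 0.5 kcal/mol too high; this miss is smaller than the card's mean error, 3.2 kcal/mol. At the saddle point, C1-C4: between 2.31 Å and 2.45 Å in eight of ten of the card's reactions, 2.40 Å by the card's estimate, 2.40 Å in the calculation; S9-C2: between 2.55 Å and 2.75 Å in eight of ten of the card's reactions, 2.65 Å by the card's estimate, 2.51 Å in the calculation. By how far its bonds have changed, this is an early transition state.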